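`COC(=O)C[C:8]#[N+:7][S-:2].CNC(=O)[CH:9]=[CH2:3]`

Both molecules carry their functional groups on or next to the reacting atoms. The nitrile sulfide is a chain of C8, N7 and S2 that ends in sulfur: C8 bears a methylene group leading to a methyl ester, N7 carries a formal positive charge and S2 a formal negative charge. In the acrylamide, C9 bears the methylamide group through its carbonyl carbon and is doubly bonded to C3, an unsubstituted methylene end. The reaction as drawn is `COC(=O)C[C:8]#[N+:7][S-:2].CNC(=O)[CH:9]=[CH2:3]>>CNC(=O)[C@H:9]1[C:8](CC(=O)OC)=[N:7][S:2][CH2:3]1`.

Read from left to right, the nitrile sulfide offers its two ends, C8 and S2, and the alkene offers C9 and C3. The drawing pairs C8 with C9 and S2 with C3, so C8-C9 and S2-C3 are the two new bonds of the step. This discussion treats that one pairing alone. The product as drawn has a five-membered ring holding sulfur, nitrogen and three carbons, with sulfur bonded to nitrogen, and it carries no formal charges. C8 keeps its methylene group and ester, now outside the ring, and is doubly bonded to N7. C9 keeps the methylamide group and becomes a stereocentre, drawn as one enantiomer. The two substituents therefore stand on adjacent ring carbons, while S2, N7 and C3 carry none. What the drawing leaves open is the height of the barrier of this step.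

Energies are electronic, at B3LYP-D3(BJ)/def2-SVP; the barrier is counted from the complex of the two partners; each number in a solvent rests on single points at the gas-phase geometries and is set against the gas phase; 0.5 kcal/mol or less counts as about the same. The calculation gives this step a barrier of 10.2 kcal/mol in the gas phase. In the conductor-like model acetonitrile raises the barrier by 0.6 kcal/mol and toluene raises it by 0.2 kcal/mol: the second counts as about the same as in the gas phase. In SMD acetonitrile raises the barrier by 1.2 kcal/mol and toluene raises it by 0.9 kcal/mol. Between the conductor-like model and SMD the barrier differs most for toluene: by 0.7 kcal/mol, SMD's being the higher. Charges are IAO charges. The labelled atoms are C8, N7 and S2 of the nitrile sulfide and C9 and C3 of the alkene, where C8-C9 and S2-C3 form, C8-N7 is drawn triple in the reactant and double in the product, and C9-C3 drops to a single bond. Signs aside, the labelled atoms bear about as much charge at the transition state as at the reactant end of the path. Take 100 steps computed alike whose labelled atoms bear about as much charge, signs aside, at the transition state: acetonitrile in the conductor-like model lowers the barrier in 51 of them, leaves it about the same in 33 and raises it in 16; this step is among the 16 with the higher barrier; in SMD acetonitrile raises this step's barrier.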